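Two bonds have to be made in `[CH:1]#[N+:4][NH-:9].C[C:8]#[C:6]c1ccccc1Cl>>C[c:8]1[cH:1][n:4][nH:9][c:6]1-c1ccccc1Cl`: C1-C8 and N9-C6. No bond is drawn as breaking outright. As drawn, from left to right, this step is a 1,3-dipolar cycloaddition of a nitrile imine to an alkyne.

Take the nitrile imine. C1 carries one hydrogen and is tied to N4 by a triple bond. N4 bears the formal positive charge and is joined by a single bond to N9, which carries one hydrogen and the formal negative charge. C1 and N9 are the two ends of this three-atom chain. Now the alkyne. C8 and C6 are the two carbons of its triple bond. C8 carries a methyl group, and C6 carries an ortho-chlorophenyl ring.

Match the ends as drawn: C1 goes onto the methyl-bearing carbon C8, and N9 goes onto the aryl-bearing carbon C6. C1, N4 and N9 are already linked, and so are C8 and C6, so the two new bonds close a ring of five atoms. In that ring the methyl group stays on C8, the aryl group stays on C6, and N9 keeps its hydrogen, as does C1. The old triple bonds C1-N4 and C8-C6 and the single bond N4-N9 all end up as bonds of the ring.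

That is all the drawing tells. The rest takes a calculation. What follows is electronic energy at B3LYP-D3(BJ)/def2-SVP in the gas phase, with each barrier counted from the complex of the two partners, wherever nothing else is named. By bond order is meant the Wiberg bond order in the IAO basis, by charge the IAO charge.

Keep an eye on the atom pairs C1, C8 and N9, C6. At 2% of the stretch of the path in which the bonds change, the electronic energy at B3LYP-D3(BJ)/def2-SVP in the gas phase is 10.3 kcal/mol above the complex of the two partners, with C1-C8 at 2.55 Å (bond order 0.09), N9-C6 at 2.66 Å (0.06).

How high is the barrier between these two partners? The calculation finds a barrier of 13.8 kcal/mol above the complex of the two partners, in electronic energy at B3LYP-D3(BJ)/def2-SVP in the gas phase; beside it stands a barrier of 15.0 kcal/mol above the complex of the two partners, in electronic energy at ωB97M-V/def2-TZVP//B3LYP-D3(BJ)/def2-SVP in the gas phase.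

Where on the path does the transition state lie? The transition state comes at 20% of the stretch of the path in which the bonds change. At that point the reacting atoms form a ring of five atoms. How far have the two forming bonds come there? The two forming bonds have made 17% of their change in bond order at the transition state, on average: by that measure (under 40% early, over 60% late) it is early; where it lies on the way, in per cent of the stretch, is another measure. The path runs in one stage.

Now the other side of the barrier, with the same two bonds: C1-C8 and N9-C6. At 98% of the stretch of the path in which the bonds change, the electronic energy at B3LYP-D3(BJ)/def2-SVP in the gas phase is 80.1 kcal/mol below the complex of the two partners, with C1-C8 at 1.44 Å (bond order 1.25), N9-C6 at 1.46 Å (1.15). From the point at 98% of that stretch the energy has 18.9 kcal/mol yet to fall to the minimum at the product end of the path. The calculation assigns the step a -99.0 kcal/mol reaction energy between the minima at the two ends of the path, in electronic energy at B3LYP-D3(BJ)/def2-SVP in the gas phase.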